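`Cl[C:6]1=[CH:7]C[CH:9]=[CH:2]1.Fc1cccc([CH:3]=[O:1])c1`

The bonds of this step change in a ring of six atoms, C9, C2, C6, C7, O1 and C3, as the drawn reaction shows: `Cl[C:6]1=[CH:7]C[CH:9]=[CH:2]1.Fc1cccc([CH:3]=[O:1])c1>>Fc1cccc([C@@H:3]2[C@H:9]3C[C@H:7]([C:6](Cl)=[CH:2]3)[O:1]2)c1`.

As drawn, from left to right, this step is a hetero-Diels-Alder reaction of a diene with a heterodienophile.

Partner A is `Cl[C:6]1=[CH:7]C[CH:9]=[CH:2]1`, which bears C2, C6, C7 and C9, and partner B is `[O:1]=[CH:3]c1cccc(F)c1`, which bears O1 and C3. In partner A a methylene carbon links C7 and C9, and chlorine is bonded to C6, one of the two inner carbons between them. In partner B the fluorophenyl ring is bonded to C3.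

Which bonds have to change? C9-C3 forms and C7-O1 forms, so the two partners are joined at both ends of the chain C7, C6, C2, C9. C3-O1 drops to a single bond, C9-C2 drops to a single bond, C6-C7 drops to a single bond, and C2-C6 rises to a double bond.

Do the two new bonds close in one event, and how long are they at the saddle point? The path runs in one stage. The optimised transition state is endo and has C9-C3 at 2.05 Å and C7-O1 at 1.93 Å at the transition state. The closed ring ends with C9-C3 measuring 1.58 Å at the product end of the path and C7-O1 measuring 1.45 Å.

How far has each bond come, and is one of them ahead? By bond order is meant the Wiberg bond order in the IAO basis, by charge the IAO charge, at B3LYP-D3(BJ)/def2-SVP. Along the path C9-C3 and C7-O1 change together, and at the transition state, C9-C3 and C7-O1 are about equally far along. On average the two forming bonds stand at 49% of their change in bond order at the transition state, and the transition state is central.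

Which partner gives electrons on the way to this point? Partner A has given up 0.25 e of charge at the transition state, and partner B has taken up 0.25 e of charge at the transition state.

How high is the barrier? Unless something else is named, an energy here is an electronic energy at M06-2X/def2-TZVP on geometries from B3LYP-D3(BJ)/def2-SVP in the gas phase and a barrier is counted from the separated molecules. The calculation gives a barrier of 21.2 kcal/mol in electronic energy above the separated molecules at M06-2X/def2-TZVP//B3LYP-D3(BJ)/def2-SVP in the gas phase.

What does it cost to bend each partner into shape? The electronic distortion energy of partner A at B3LYP-D3(BJ)/def2-SVP in the gas phase, 25.1 kcal/mol, is larger than that of partner B, 14.0 kcal/mol. The contact of the two bent molecules brings an electronic interaction energy of -22.0 kcal/mol between the two distorted partners at the transition state at B3LYP-D3(BJ)/def2-SVP in the gas phase.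

Where does the step end? The closed ring stands at a -9.1 kcal/mol reaction energy in electronic energy between the separate, relaxed molecules of the two sides at M06-2X/def2-TZVP//B3LYP-D3(BJ)/def2-SVP in the gas phase.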